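`CC[CH2:5][S:2][S@:8](C(C)(C)C)=[O:3]`

An ethyl group and two hydrogens, one of them H5, sit on C5, and a tert-butyl group and the oxygen O3 sit on S8, in the reactant of `CC[CH2:5][S:2][S@:8](C(C)(C)C)=[O:3]>>CC[CH:5]=[S:2].CC(C)(C)[S:8][OH:3]`. The step drawn here, read from left to right, is a syn elimination of a thiosulfinate over five centres, giving a thiocarbonyl compound and a sulfenic acid. The reactant `CC[CH2:5][S:2][S@@:8](=[O:3])C(C)(C)C` has a propyl group on S2, and C5 is the carbon of that chain bonded to S2. S2 has two neighbours, C5 and S8, and S2-S8 links it to a sulfinyl sulfur. S8 is drawn with a defined configuration and bears O3 as a terminal oxygen, joined to it by a double bond. One product, `CC[CH:5]=[S:2]`, is propanethial, in which C5 bears the ethyl group and one hydrogen and S2 is a terminal sulfur. The other product, `CC(C)(C)[S:8][OH:3]`, is tert-butylsulfenic acid, in which S8 has two neighbours, the tert-butyl group and O3, and O3 bears the former H5. On the product side H5-O3 is the new bond, while H5-C5 and S2-S8 are gone. H5 passes from C5 to O3. C5-S2 rises to a double bond, and S8-O3 drops to a single bond. At the transition state the reacting atoms C5, S2, S8, O3 and H5 form a ring of five atoms. The comparison is of electronic energies in the gas phase; reaction energies are differences between the separate, relaxed molecules of the two sides; the two levels differ in how the energy is computed, not in the structures: the geometries are those of B3LYP-D3(BJ)/def2-SVP. At B3LYP-D3(BJ)/def2-SVP this step's reaction energy is 18.6 kcal/mol; at B3LYP-D3(BJ)/def2-TZVP it is 23.8 kcal/mol, a shift of +5.2 kcal/mol. For this class (96 counted steps), the shift has its median at +7.0 kcal/mol; +5.5 kcal/mol to +8.2 kcal/mol holds eight of ten; this step, one of those counted, lies under that span. For a further step of this class, the estimate of the reaction energy at B3LYP-D3(BJ)/def2-TZVP is the value at B3LYP-D3(BJ)/def2-SVP plus 7.0 kcal/mol, usually to within 1.5 kcal/mol (how far that span reaches from its median); such a margin covers the move from one level to the other and says nothing of the error left at the second. For this step the rule yields 18.6 kcal/mol plus 7.0 kcal/mol, that is 25.6 kcal/mol, where B3LYP-D3(BJ)/def2-TZVP gives 23.8 kcal/mol, 1.8 kcal/mol away, outside the margin; without the median shift the two values lie 5.2 kcal/mol apart.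

How often such an estimate holds was counted on some computed cases of the class; for further cases it may hold less often.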